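In the reactant `[H]/N=[C:6](\[NH2:9])[CH:5](O)[C:3](C)=[CH2:7]` the carbon C5 carries a hydroxyl group and stands between two unsaturated units. On one side it is bonded to the amidine carbon C6, which bears an imine nitrogen and the amino nitrogen N9 with its hydrogen H9. On the other side it is bonded to C3, which carries a methyl group and the terminal methylene carbon C7. The products are the enol `C[C:3]([CH3:7])=[CH:5]O` and the carbodiimide `N=[C:6]=[NH:9]`. To get there, C7-H9 forms, N9-H9 breaks and C5-C6 breaks. In the drawn structures C6-N9 rises to a double bond, C5-C3 rises to a double bond, and C3-C7 drops to a single bond. The reacting atoms H9, N9, C6, C5, C3 and C7 form a ring of six atoms at the transition state.

From the structures alone, the forecaster reasoned that the fragments would become stable only once all the changes are coupled, so that no intermediate should appear and a single transition state should suffice. The forecaster judged the products to be costly relative to the reactant, and it reasoned that the transition state should therefore be late. The forecaster argued that the polar bond from nitrogen to hydrogen should hand its hydrogen to the methylene carbon readily. It thought that the cleavage of the carbon-carbon bond should become easy only once the amidine carbon had begun to gain double-bond character to nitrogen, so that the hydrogen transfer would come before the cleavage. For the barrier, the forecaster expected the uncatalysed stretching of a carbon-carbon single bond to be expensive, and it expected the cost of the products to add to that.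

Two conventions are needed for what comes next: the bond orders are of Wiberg's kind, in the IAO basis, and energies are given in electronic energy at B3LYP-D3(BJ)/def2-SVP in the gas phase, unless something else is named, and a barrier is counted from the minimum at the reactant end of the path. The course of the path is the natural starting question, and the blind forecast that the path would run in one stage holds: the path runs in one stage. The two bonds to H9 are then the ones to look at, and the calculation finds that along the path N9-H9 and C7-H9 change together. Regarding the sequence of hydrogen transfer and skeletal cleavage, the blind forecast that C7-H9 would change before C5-C6 along the path holds: along the path C7-H9 changes before C5-C6.

The top of the path comes next. The computed profile has a barrier in electronic energy above the minimum at the reactant end of the path at B3LYP-D3(BJ)/def2-SVP in the gas phase that comes to 51.1 kcal/mol. Single-point refinement on the same geometries yields a barrier in electronic energy above the minimum at the reactant end of the path at ωB97M-V/def2-TZVP//B3LYP-D3(BJ)/def2-SVP in the gas phase that comes to 56.1 kcal/mol. The blind forecast of 38.0 kcal/mol for the barrier in electronic energy above the minimum at the reactant end of the path at B3LYP-D3(BJ)/def2-SVP in the gas phase lies 13.1 kcal/mol under the calculated value. On the location of the saddle point, the blind forecast that the transition state would be late does not hold: judged by how far the bond changes have come, the transition state is central.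

Beyond the saddle point, what there is to look at is where H9 stands between N9 and C7, and what remains of the link between the two fragments: 50% into the stretch of the path in which the bonds change, the electronic energy at B3LYP-D3(BJ)/def2-SVP in the gas phase stands at 48.1 kcal/mol above the minimum at the reactant end of the path; C7-H9 is 1.13 Å long (bond order 0.83), N9-H9 is 2.02 Å long (0.07), C5-C6 is 1.79 Å long (0.55). The remaining matter is the separation of the enol and carbodiimide units at the product end of the stretch, where 98% into that stretch the energy stands at 32.7 kcal/mol; C7-H9 is 1.11 Å long (bond order 0.93), N9-H9 is 2.36 Å long (0.01), C5-C6 is 2.31 Å long (0.12).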